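Question: how high is the barrier of `C[Si](C)(C)C/[CH:5]=[O+:9]/[BH3-:8]>>C[Si](C)(C)C[CH2:5][O:9][BH2:8]`, and where does the step lead?

C5 bears one hydrogen and a trimethylsilylmethyl group, and it is double-bonded to O9, which carries a formal positive charge. O9 is also bonded to B8, which carries a formal negative charge and three hydrogens, H8 among them. In the drawn product, the former H8 stands on C5 and O9 links that carbon to a boron with two hydrogens. The H8-C5 bond forms, the B8-H8 bond breaks, and C5-O9 drops to a single bond.

As drawn, from left to right, this step is a hydride shift from boron to carbon in the Lewis adduct of a borane and a carbonyl compound.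

The forecaster reasoned that the hydrogen had to bend round from B8 to C5 at a geometric cost. The forecaster thought that the complexed carbonyl made C5 strongly electrophilic. It also judged the boron-bound hydride a willing donor. The trimethylsilylmethyl group was expected to reduce the electrophilicity of C5 and to add a little to the barrier. The forecaster reasoned that a weak boron-hydrogen bond and a carbonyl pi bond were traded for a strong carbon-hydrogen bond and a covalent boron-oxygen bond. It thought that relief of the formal charge separation would add to this. The forecaster concluded that the step should be strongly exothermic.

Turning to the energies, the level is ωB97M-V/def2-TZVP//B3LYP-D3(BJ)/def2-SVP in the gas phase and the energies are given in electronic energy, unless something else is named; a barrier is counted from the reactant at its lowest located minimum. The calculation gives a 14.5 kcal/mol barrier in electronic energy above the reactant at its lowest located minimum at ωB97M-V/def2-TZVP//B3LYP-D3(BJ)/def2-SVP in the gas phase. For this climb, the blind forecast of 12.0 kcal/mol for the barrier in electronic energy above the reactant at its lowest located minimum at ωB97M-V/def2-TZVP//B3LYP-D3(BJ)/def2-SVP in the gas phase came out 2.5 kcal/mol too low.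

The next question is what other levels of theory make of the same structures. Keeping the structures of the saddle point and of the minima on both sides as B3LYP-D3(BJ)/def2-SVP gave them, the barrier in electronic energy above the reactant at its lowest located minimum in the gas phase is 15.9 kcal/mol at B3LYP-D3(BJ)/def2-SVP, 15.0 kcal/mol at M06-2X/6-31G(d), 14.3 kcal/mol at PBE0-D3(BJ)/def2-SVP, 13.5 kcal/mol at PBE0-D3(BJ)/def2-TZVP and 14.5 kcal/mol at ωB97M-V/def2-TZVP. Measured against the level of the geometry, the three shifts come one by one. Going from B3LYP-D3(BJ)/def2-SVP to M06-2X/6-31G(d)//B3LYP-D3(BJ)/def2-SVP, in electronic energy in the gas phase, moves the barrier, counted from the reactant at its lowest located minimum, by 0.9 kcal/mol, which counts as about the same. Going from B3LYP-D3(BJ)/def2-SVP to PBE0-D3(BJ)/def2-SVP//B3LYP-D3(BJ)/def2-SVP, in electronic energy in the gas phase, lowers the barrier, counted from the reactant at its lowest located minimum, by 1.6 kcal/mol. Going from B3LYP-D3(BJ)/def2-SVP to PBE0-D3(BJ)/def2-TZVP//B3LYP-D3(BJ)/def2-SVP, in electronic energy in the gas phase, lowers the barrier, counted from the reactant at its lowest located minimum, by 2.4 kcal/mol.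

What remains is where the step leads. The path shows a -31.6 kcal/mol reaction energy in electronic energy between the minima at the two ends of the path at B3LYP-D3(BJ)/def2-SVP in the gas phase. The path also shows a -31.8 kcal/mol reaction energy in electronic energy between the minima at the two ends of the path at ωB97M-V/def2-TZVP//B3LYP-D3(BJ)/def2-SVP in the gas phase. The two sides show a -31.8 kcal/mol reaction energy in electronic energy between the separate, relaxed molecules of the two sides at ωB97M-V/def2-TZVP//B3LYP-D3(BJ)/def2-SVP in the gas phase. The blind forecast of -40.0 kcal/mol for the reaction energy in electronic energy between the separate, relaxed molecules of the two sides at ωB97M-V/def2-TZVP//B3LYP-D3(BJ)/def2-SVP in the gas phase came out 8.2 kcal/mol too low.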